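Here is the step: `C=C(C(=O)/C(=C\C(=O)OC)OC)[C@@H](C)[C:3](C)=[O:7].[IrH+:1]1<-2<-3<-4<-5(<-[cH]6[cH]5[cH-]2[cH]3[cH]46)<-[NH2:4]CC[N:6]1S(=O)(C)=O>>C=C(C(=O)/C(=C\C(=O)OC)OC)[C@@H](C)[C@H:3](C)[OH:7].[Ir+:1]1<-2<-3<-4<-5(<-[cH]6[cH]2[cH]5[cH-]4[cH]36)[NH:4]CC[N:6]1S(=O)(C)=O`. In the drawing C3-H1 and O7-H4 form, and Ir1-H1 and N4-H4 break. In kind, the step is a transfer of two hydrogens, one from iridium and one from nitrogen, to a carbonyl group. What sits on the metal? At the start Ir1 bears cyclopentadienyl and a mesylated ethylenediamine. Ir1 also holds H1 directly, N4 carries H4, and N6 bears a methanesulfonyl group, while an ethane bridge links N4 and N6 and closes a ring with Ir1. The charges drawn on the metal and on its ring cancel, and the complex is neutral. And the partner? C3 and O7 form a ketone, with a methyl group on C3 and a branched carbon beside it, and farther along the chain you find a terminal methylene group, another ketone, a methoxy group on an alkene carbon and a methyl ester. Energies and structures were obtained with a neural network potential, OrbMol v2. At the start and at the end the two drawn molecules lie together as a single complex.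

The forecaster had the structures, the type of step, the method and a remark on the start, and no number. The forecaster reasoned that the electron-rich cyclopentadienyl ring made H1 hydridic, while the metal, drawn on by the sulfonyl amide at N6, made H4 more acidic. Together, it reasoned, they should reach the ketone in a single concerted, asynchronous step through a ring, the hydride running ahead and the proton following late as O7 gained charge. The forecaster took the start for a hydrogen-bonded complex that held O7 through H4 and lost that hold at the saddle only under geometric strain, and it read C3 as an ordinary, somewhat hindered methyl ketone, which pointed to a modest barrier. It judged that the unsubstituted ring promised little steric clash and that the methanesulfonyl group donated less than an alkyl group would. For the end, the forecaster weighed the lost metal hydride and carbonyl π bond against the new carbon-hydrogen and oxygen-hydrogen bonds and the amido lone-pair donation to the metal, and judged the step mildly uphill in the gas phase. A mildly uphill step, it reasoned, had a somewhat late saddle for the hydride.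

What did the calculation find? Follow H1 first. In the reactant form Ir1-H1 is 1.58 Å, at the transition state 1.81 Å, and at the transition state C3-H1 is 1.22 Å, in the product form 1.10 Å. The guess for Ir1-H1 at the saddle, 1.72 Å, came out 0.09 Å too short, and on C3-H1 in the transition structure the forecaster offered 1.58 Å, which is 0.36 Å too long. Where does H4 go? N4-H4 is 1.02 Å in the reactant form and 1.31 Å in the transition state, and O7-H4 is 0.96 Å in the product form. The angle N4-H4-O7 is 164° at the saddle point. The hydride still bridges metal and carbon at the saddle point, nearer to carbon, while the proton is on the move. No length is given for O7-H4 in the transition state, where the method is less sure. What happens to O7-C3? O7-C3 comes to 1.34 Å at the transition state, against 1.22 Å in the reactant form and 1.43 Å in the product form. And the bonds from the metal to nitrogen? In the reactant form Ir1-N4 is 2.15 Å, at the transition state 2.07 Å, in the product form 1.91 Å, and Ir1-N6 goes from 2.12 Å through 2.08 Å in the transition state to 2.06 Å.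

Now turn to the energies. OrbMol v2 imitates ωB97M-V/def2-TZVPD; a small network taught at that level on like steps corrected the electronic energies. Electronic energies hold no zero-point energy, and a hydrogen moves in this step. Gas-phase electronic energy is meant, counted from the starting minimum. How steep is the climb? The computation shows a barrier of 28.5 kcal/mol. Only one starting arrangement and conformer of the partners was followed. The step ends 11.1 kcal/mol above its start, which leaves an activation barrier of 17.4 kcal/mol for the way back. And the forecast? The forecast of 11.0 kcal/mol for the barrier turned out 17.5 kcal/mol too low. On end minus start the forecaster offered 4.0 kcal/mol, which is 7.1 kcal/mol too low.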